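`C[C:5](=[O:7])[O:1][CH2:4][CH2:8]c1ccco1`

A ring of six atoms, H8, O7, C5, O1, C4 and C8, carries the bond changes in the step `C[C:5](=[O:7])[O:1][CH2:4][CH2:8]c1ccco1>>C[C:5]([OH:7])=[O:1].c1coc([CH:8]=[CH2:4])c1`. The step drawn here, read from left to right, is an ester pyrolysis (syn elimination of an acid from a carboxylic or carbonic ester). In the ester, C5 holds the doubly bonded O7 and the singly bonded O1, O1 is joined to C4, and C4 is joined to C8, which carries H8 and the furan ring. That furan ring has five atoms as drawn and stays intact. Round the six-atom ring, the H8-O7 bond forms, the H8-C8 bond breaks and the C4-O1 bond breaks. C8-C4 rises to a double bond, O1-C5 rises to a double bond, and C5-O7 drops to a single bond. One molecule enters, `CC(=O)OCCc1ccco1`, and two leave, the acid `CC(=O)O` and the furan with its new vinyl group, `C=Cc1ccco1`.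

How high is the saddle point of this step? From which point is the height counted? What does each level of theory give on the same structures, and what does a continuum medium do to the number?

Any answer rests on a convention: energies are given in electronic energy at ωB97M-V/def2-TZVP//B3LYP-D3(BJ)/def2-SVP in the gas phase, unless something else is named, and a barrier is counted from the reactant at its lowest located minimum. For the ester, the calculation gives a barrier in electronic energy above the reactant at its lowest located minimum at ωB97M-V/def2-TZVP//B3LYP-D3(BJ)/def2-SVP in the gas phase that comes to 50.2 kcal/mol. The minimum at the reactant end of the path is a starting point of its own. The count from that point yields a barrier in electronic energy above the minimum at the reactant end of the path at ωB97M-V/def2-TZVP//B3LYP-D3(BJ)/def2-SVP in the gas phase that comes to 50.2 kcal/mol.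

The level of theory comes next. Keeping the structures of the saddle point and of the minima on both sides as B3LYP-D3(BJ)/def2-SVP gave them, the barrier in electronic energy above the reactant at its lowest located minimum in the gas phase is 45.7 kcal/mol at B3LYP-D3(BJ)/def2-SVP, 48.8 kcal/mol at B3LYP/6-31G(d), 51.9 kcal/mol at M06-2X/6-311+G(d,p), 46.8 kcal/mol at PBE0-D3(BJ)/def2-TZVP and 50.2 kcal/mol at ωB97M-V/def2-TZVP. Each of these levels can be set against the one that produced the geometries. In electronic energy in the gas phase, the change from B3LYP-D3(BJ)/def2-SVP to B3LYP/6-31G(d)//B3LYP-D3(BJ)/def2-SVP raises the barrier, counted from the reactant at its lowest located minimum, by 3.1 kcal/mol. Next, in electronic energy in the gas phase, the change from B3LYP-D3(BJ)/def2-SVP to M06-2X/6-311+G(d,p)//B3LYP-D3(BJ)/def2-SVP raises the barrier, counted from the reactant at its lowest located minimum, by 6.2 kcal/mol. Likewise, in electronic energy in the gas phase, the change from B3LYP-D3(BJ)/def2-SVP to PBE0-D3(BJ)/def2-TZVP//B3LYP-D3(BJ)/def2-SVP raises the barrier, counted from the reactant at its lowest located minimum, by 1.1 kcal/mol.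

A continuum medium is the last thing varied, with two media and two treatments of each. For the first medium, going from the gas phase to a conductor-like polarizable continuum model of acetonitrile at B3LYP-D3(BJ)/def2-SVP, in electronic energy, moves the barrier, counted from the reactant at its lowest located minimum, by 0.4 kcal/mol, which counts as about the same, and going from the gas phase to the SMD (solvation model based on density) continuum model of acetonitrile at B3LYP-D3(BJ)/def2-SVP, in electronic energy, moves the barrier, counted from the reactant at its lowest located minimum, by 0.2 kcal/mol, which counts as about the same. For the second medium, going from the gas phase to a conductor-like polarizable continuum model of toluene at B3LYP-D3(BJ)/def2-SVP, in electronic energy, moves the barrier, counted from the reactant at its lowest located minimum, by 0.2 kcal/mol, which counts as about the same, and going from the gas phase to the SMD (solvation model based on density) continuum model of toluene at B3LYP-D3(BJ)/def2-SVP, in electronic energy, moves the barrier, counted from the reactant at its lowest located minimum, by 0.2 kcal/mol, which counts as about the same.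

The acid and the furan with its vinyl group stand at the far end of the path. The step shows a reaction energy in electronic energy between the minima at the two ends of the path at B3LYP-D3(BJ)/def2-SVP in the gas phase that comes to 8.8 kcal/mol. The path shows a reaction energy in electronic energy between the minima at the two ends of the path at ωB97M-V/def2-TZVP//B3LYP-D3(BJ)/def2-SVP in the gas phase that comes to 10.5 kcal/mol.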